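Two molecules stand at the reactant end of the path, `C/[N+:8]([CH2-:4])=[CH:10]/[C:9](C)=[O:7]` and `Br[C:5]#[CH:1]`, and the step leads to `C[N:8]1[CH2:4][CH:1]=[C:5](Br)[C@H:10]1[C:9](C)=[O:7]`. In the nitrogen-containing molecule, N8 bears a formal positive charge and has three carbon neighbours: a methyl group, the methylene carbon C4, which bears the formal negative charge, and C10, to which N8 is double-bonded. C10 holds one hydrogen and the acetyl group, made up of C9, O7 and a methyl group. In the other molecule, C5 and C1 are joined by a triple bond, with bromine on C5 and hydrogen on C1.

The step drawn here, read from left to right, is a 1,3-dipolar cycloaddition of an azomethine ylide to an alkyne.

Two bonds form in the drawing, C10-C5 and C4-C1, and each joins a carbon of one molecule to a carbon of the other. C5-C1 is drawn triple on the left side and double on the right, and N8-C10 goes from double to single. The product as drawn holds a five-membered ring that contains the nitrogen. That nitrogen keeps its methyl group and carries no formal charge. Bromine stays on C5, and the acetyl group stays on C10, which is drawn as a stereocentre. Read around the ring, the atoms run N8, C4, C1, C5, C10. What the drawing leaves open is the energy of the path and the place of its transition state.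

What follows is electronic energy at B3LYP-D3(BJ)/def2-SVP in the gas phase wherever nothing else is named, with each barrier counted from the complex of the two partners. By bond order is meant the Wiberg bond order in the IAO basis.

What separates C10 from C5, and C4 from C1, near the start of the stretch in which the bonds change? At 3% of the stretch of the path in which the bonds change the electronic energy at B3LYP-D3(BJ)/def2-SVP in the gas phase is 5.8 kcal/mol above the complex of the two partners, with C10-C5 at 2.85 Å (bond order 0.05), C4-C1 at 2.73 Å (0.07).

Where on this path does the transition state lie? The transition state lies at 28% of the stretch of the path in which the bonds change. How high does it stand? The climb to it comes out as a barrier in electronic energy above the complex of the two partners at B3LYP-D3(BJ)/def2-SVP in the gas phase that comes to 8.9 kcal/mol, with a barrier in electronic energy above the complex of the two partners at ωB97M-V/def2-TZVP//B3LYP-D3(BJ)/def2-SVP in the gas phase that comes to 10.9 kcal/mol beside it. How far have the bond changes come at that transition state? Judged by how far the bond changes have come at the transition state, 20% on average (under 40% early, over 60% late), the transition state is early; the per cent of the stretch says where it lies on the way, which is another measure. At the transition state, C4-C1 and C10-C5 are about equally far along. The path runs in one stage.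

What lengths and bond orders do C10-C5 and C4-C1 reach? At 99% of the stretch of the path in which the bonds change the electronic energy at B3LYP-D3(BJ)/def2-SVP in the gas phase is 54.3 kcal/mol below the complex of the two partners, with C10-C5 at 1.63 Å (bond order 0.91), C4-C1 at 1.58 Å (0.97). The point at 99% of that stretch is not the path's end: its energy stands 8.7 kcal/mol above the minimum at the product end of the path. For the step the calculation gives a -63.0 kcal/mol reaction energy in electronic energy between the minima at the two ends of the path at B3LYP-D3(BJ)/def2-SVP in the gas phase.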